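Let us look at the groups on this drawing of the step: `C/[N:3]=[C:7](C)\[C:8](N)=[C:5](/C)N>>C[N:3]1[C:7](C)=[C:8](N)[C@:5]1(C)N`. N3 carries a methyl group and is double-bonded to C7. C7 carries a methyl group of its own and is joined to C8. C8 bears an amino group and is double-bonded to C5, and C5 carries a methyl group and another amino group. So the chain runs N3, C7, C8, C5, and its two ends are the atoms that meet.

On the right of the arrow, C5-N3 is a new bond, and the drawn product holds a ring of four atoms. C7-N3 drops to a single bond, C8-C7 rises to a double bond, and C8-C5 drops to a single bond. C5 ends up with four different neighbours: N3, C8, its methyl group and its amino group. At the saddle point, N3, C7, C8 and C5 form a ring of four atoms.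

What do we want to know? How high is the barrier to this closure, how large is the reaction energy, and how far do these numbers differ from one level to another?

The saddle point and the minima on both sides are optimised at B3LYP-D3(BJ)/def2-SVP, and every other level we use is a single point on those structures. The level is B3LYP-D3(BJ)/def2-SVP in the gas phase and the energies are given in electronic energy, unless something else is named; a barrier is counted from the minimum at the reactant end of the path. The closure of the ring costs a barrier in electronic energy above the minimum at the reactant end of the path at B3LYP-D3(BJ)/def2-SVP in the gas phase that comes to 40.7 kcal/mol. For the step from end to end, we write down a 12.8 kcal/mol reaction energy in electronic energy between the minima at the two ends of the path at B3LYP-D3(BJ)/def2-SVP in the gas phase.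

We stay with the same basis set and turn to B3LYP/def2-SVP. On the board goes a barrier in electronic energy above the minimum at the reactant end of the path at B3LYP/def2-SVP//B3LYP-D3(BJ)/def2-SVP in the gas phase that comes to 40.9 kcal/mol. Beside it we write a 12.1 kcal/mol reaction energy in electronic energy between the minima at the two ends of the path at B3LYP/def2-SVP//B3LYP-D3(BJ)/def2-SVP in the gas phase. How far is that barrier from our starting number? In electronic energy in the gas phase, the change from B3LYP-D3(BJ)/def2-SVP to B3LYP/def2-SVP//B3LYP-D3(BJ)/def2-SVP moves the barrier, counted from the minimum at the reactant end of the path, by 0.2 kcal/mol, which counts as about the same.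

Then we turn to ωB97M-V/def2-TZVP, a different functional with a different basis set. The closure of the ring now needs a barrier in electronic energy above the minimum at the reactant end of the path at ωB97M-V/def2-TZVP//B3LYP-D3(BJ)/def2-SVP in the gas phase that comes to 43.4 kcal/mol. Beside it stands a 10.8 kcal/mol reaction energy in electronic energy between the minima at the two ends of the path at ωB97M-V/def2-TZVP//B3LYP-D3(BJ)/def2-SVP in the gas phase. And how far is this barrier from our starting number? In electronic energy in the gas phase, the change from B3LYP-D3(BJ)/def2-SVP to ωB97M-V/def2-TZVP//B3LYP-D3(BJ)/def2-SVP raises the barrier, counted from the minimum at the reactant end of the path, by 2.7 kcal/mol.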